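The forecaster thought of a five-membered ring closing from two separate molecules when it saw this reaction: `Fc1ccccc1[C:2]#[N+:8][S-:1].CS[CH:9]=[CH2:3]>>CS[C@@H:9]1[C:2](c2ccccc2F)=[N:8][S:1][CH2:3]1`.

As drawn, from left to right, this step is a 1,3-dipolar cycloaddition of a nitrile sulfide to an alkene.

Which atoms are involved? Partner A is `Fc1ccccc1[C:2]#[N+:8][S-:1]`, which bears S1, C2 and N8, and partner B is `[CH2:3]=[CH:9]SC`, which bears C3 and C9. In partner A, S1 sits at the end of the chain S1, N8, C2, and C2 carries the ortho-fluorophenyl ring. In partner B, C9 carries the methylthio group and C3 is the methylene end of the double bond. Two bonds form, C2-C9 and S1-C3. C2-N8, drawn triple, ends as a double bond, and C9-C3, drawn double, drops to a single bond.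

How high should the barrier stand? The forecaster reasoned that the dipole should be very reactive. It reasoned that the methylthio group should activate the alkene. It expected the larger orbital coefficient on C3, and it argued that the natural pairing would put C2 onto that carbon. Joining C2 to C9 should then be somewhat less favourable electronically. The forecaster judged that the ortho-fluorophenyl ring would slightly stabilise the dipole and add modestly to the barrier. From these opposing thoughts it arrived at a single figure.

What should the two forming bonds look like at the saddle point? The forecaster reasoned that sulfur would form long bonds, so that S1-C3 should stay long even with that bond making good progress. It expected C2-C9 to be the shorter of the two. It gave each bond a distance of its own.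

Where on the path should the saddle point lie? The forecaster expected an early transition state. Both partial bonds should still be distant from their final lengths, and the dipole should only be starting to bend. The forecaster also reasoned that an exothermic ring closure should have an early saddle point.

Now the calculation. What follows is enthalpy at ωB97X-D/def2-TZVP on geometries from B3LYP-D3(BJ)/def2-SVP in the gas phase wherever nothing else is named, with each barrier counted from the separated molecules.

Which orbitals lie closest across the two partners? The calculation places the HOMO of partner B at -5.9 eV at B3LYP-D3(BJ)/def2-SVP and the LUMO of partner A at -2.1 eV at B3LYP-D3(BJ)/def2-SVP. On the other pairing stand the HOMO of partner A at -5.8 eV at B3LYP-D3(BJ)/def2-SVP and the LUMO of partner B at 0.3 eV at B3LYP-D3(BJ)/def2-SVP. The gap from the HOMO of partner B to the LUMO of partner A at B3LYP-D3(BJ)/def2-SVP, 3.8 eV, is smaller than the gap from the HOMO of partner A to the LUMO of partner B at B3LYP-D3(BJ)/def2-SVP, 6.1 eV.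

What goes into the climb? Both partners change shape on the way to the saddle point. The 16.1 kcal/mol of electronic energy to distort partner A, the 11.3 kcal/mol of electronic energy to distort partner B and the electronic interaction energy of -21.3 kcal/mol between them add up to the barrier of 6.1 kcal/mol in electronic energy above the separated molecules at B3LYP-D3(BJ)/def2-SVP in the gas phase. The electronic distortion energy of partner B at B3LYP-D3(BJ)/def2-SVP in the gas phase, 11.3 kcal/mol, is smaller than that of partner A, 16.1 kcal/mol. For the height of the step, the calculation arrives at a barrier of 14.5 kcal/mol in enthalpy above the separated molecules at ωB97X-D/def2-TZVP//B3LYP-D3(BJ)/def2-SVP in the gas phase. The blind forecast of 14.0 kcal/mol for the barrier in enthalpy above the separated molecules at ωB97X-D/def2-TZVP//B3LYP-D3(BJ)/def2-SVP in the gas phase lies 0.5 kcal/mol under the calculated value and counts as a hit.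

Where does the path end? It ends at the five-membered ring `CS[C@H:9]1[CH2:3][S:1][N:8]=[C:2]1c1ccccc1F`, with a reaction energy in enthalpy between the separate, relaxed molecules of the two sides at ωB97X-D/def2-TZVP//B3LYP-D3(BJ)/def2-SVP in the gas phase that comes to -43.7 kcal/mol. In this ring S1 is bonded to N8 and C3, C9 carries the methylthio group, and C2 carries the ortho-fluorophenyl ring.

How long are the forming bonds at the saddle point? The optimised structure has a C2-C9 distance of 2.27 Å at the transition state. The forecast of 2.25 Å for C2-C9 is 0.02 Å shorter than the calculated value and counts as a hit. The sulfur end of the ring has an S1-C3 distance of 2.63 Å. The forecast of 2.55 Å for S1-C3 is 0.08 Å shorter than the calculated value and counts as a hit. At the close of the path the ring has a C2-C9 distance of 1.53 Å at the product end of the path and an S1-C3 distance of 1.85 Å.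

What moves across the barrier? The saddle point has a single imaginary frequency of 371i cm-1. In this motion, C2-C9 makes up 72% of the stretching of the two forming bonds in the imaginary mode, and S1-C3 makes up 28% of the stretching of the two forming bonds in the imaginary mode.

How far have the bonds changed at the saddle point? By bond order is meant the Wiberg bond order in the IAO basis, by charge the IAO charge, at B3LYP-D3(BJ)/def2-SVP. The new bonds stand at a bond order of 0.29 for C2-C9 at the transition state and a bond order of 0.31 for S1-C3. The two bonds of the starting molecules stand at a bond order of 2.11 for C2-N8 and a bond order of 1.62 for C9-C3. C2-C9 has made 29% of its change in bond order, and S1-C3 has made 31% of its change in bond order. The two forming bonds have made 30% of their change in bond order on average. At the transition state, S1-C3 and C2-C9 are about equally far along, with a synchronicity of 0.97 at the transition state. Along the path the bonds change in one stage. The blind forecast that the transition state would be early holds: the saddle point is early.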